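`COC[C+]([CH:9]=[CH2:6])[CH:8]=[CH2:7]`

Notes to self on one ring closure of a carbocation. C6-C7 is the one bond to make: the two methylene ends of `COC[C+]([CH:9]=[CH2:6])[CH:8]=[CH2:7]` join up. Nothing breaks outright. C6-C9 drops to a single bond, and C8-C7 drops to a single bond too.

The cationic carbon carries a methoxymethyl group and two vinyl arms, and C6 and C7 are the ends of those arms. The drawn product `COCC1=[CH:8][CH2:7][CH2:6][CH+:9]1` has a five-membered ring made of C6, C7, C8, C9 and the carbon with the methoxymethyl group, a double bond from that carbon to C8, and the positive charge on C9.

The saddle point and the minima on both sides were optimised at B3LYP-D3(BJ)/def2-SVP. Every other level here is a single point on those geometries. Three things are open. How high is the barrier at each level? What reaction energy does each level give? And how far does each barrier lie from the one at the level of the optimisation?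

Energies are given in electronic energy at B3LYP-D3(BJ)/def2-SVP in the gas phase, unless something else is named, and a barrier is counted from the reactant at its lowest located minimum. Start with the optimisation level itself: the calculation puts an 8.6 kcal/mol barrier in electronic energy above the reactant at its lowest located minimum at B3LYP-D3(BJ)/def2-SVP in the gas phase in front of the closure. The first single point on those structures comes out with a 7.3 kcal/mol barrier in electronic energy above the reactant at its lowest located minimum at M06-2X/6-31G(d)//B3LYP-D3(BJ)/def2-SVP in the gas phase. Then comes one functional with two basis sets, and the closure shows a 6.5 kcal/mol barrier in electronic energy above the reactant at its lowest located minimum at PBE0-D3(BJ)/def2-SVP//B3LYP-D3(BJ)/def2-SVP in the gas phase. With the second basis set the step has a 5.7 kcal/mol barrier in electronic energy above the reactant at its lowest located minimum at PBE0-D3(BJ)/def2-TZVP//B3LYP-D3(BJ)/def2-SVP in the gas phase. The remaining level leaves a 6.8 kcal/mol barrier in electronic energy above the reactant at its lowest located minimum at ωB97M-V/def2-TZVP//B3LYP-D3(BJ)/def2-SVP in the gas phase.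

Now the reaction energies, taken in the same order. The ring closure comes with a -19.1 kcal/mol reaction energy in electronic energy between the separate, relaxed molecules of the two sides at B3LYP-D3(BJ)/def2-SVP in the gas phase. The first single point has a -22.3 kcal/mol reaction energy in electronic energy between the separate, relaxed molecules of the two sides at M06-2X/6-31G(d)//B3LYP-D3(BJ)/def2-SVP in the gas phase. The pair with one functional gives a -25.7 kcal/mol reaction energy in electronic energy between the separate, relaxed molecules of the two sides at PBE0-D3(BJ)/def2-SVP//B3LYP-D3(BJ)/def2-SVP in the gas phase, and then a -24.7 kcal/mol reaction energy in electronic energy between the separate, relaxed molecules of the two sides at PBE0-D3(BJ)/def2-TZVP//B3LYP-D3(BJ)/def2-SVP in the gas phase. The remaining level ends on a -22.6 kcal/mol reaction energy in electronic energy between the separate, relaxed molecules of the two sides at ωB97M-V/def2-TZVP//B3LYP-D3(BJ)/def2-SVP in the gas phase.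

Back to the saddle point for the shifts, level by level in the same order. For the first single point, set against B3LYP-D3(BJ)/def2-SVP, M06-2X/6-31G(d)//B3LYP-D3(BJ)/def2-SVP lowers the barrier, counted from the reactant at its lowest located minimum, by 1.4 kcal/mol, both in electronic energy in the gas phase. For the first of the two basis sets, set against B3LYP-D3(BJ)/def2-SVP, PBE0-D3(BJ)/def2-SVP//B3LYP-D3(BJ)/def2-SVP lowers the barrier, counted from the reactant at its lowest located minimum, by 2.1 kcal/mol, both in electronic energy in the gas phase. For the second, set against B3LYP-D3(BJ)/def2-SVP, PBE0-D3(BJ)/def2-TZVP//B3LYP-D3(BJ)/def2-SVP lowers the barrier, counted from the reactant at its lowest located minimum, by 2.9 kcal/mol, both in electronic energy in the gas phase. And for the remaining level, set against B3LYP-D3(BJ)/def2-SVP, ωB97M-V/def2-TZVP//B3LYP-D3(BJ)/def2-SVP lowers the barrier, counted from the reactant at its lowest located minimum, by 1.9 kcal/mol, both in electronic energy in the gas phase.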